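`CCO[C:1]1=[CH:2][CH:4]=[CH:3][C@@H:6]1[SiH:9](C)C`

A: How high is the barrier for the dimethylsilyl group on C6 of `CCO[C:1]1=[CH:2][CH:4]=[CH:3][C@@H:6]1[SiH:9](C)C` to reach C3, and how high is it to reach C1?

B: Start with the drawing. What stands around that silicon?

A: The molecule has a ring of five carbons. In `CCO[C:1]1=[CH:2][CH:4]=[CH:3][C@@H:6]1[SiH:9](C)C`, C6 is the saturated ring carbon, and it carries the silicon, Si9. One ring neighbour is C1, which bears the ethoxy group. The other is C3, which bears a hydrogen. The two ring double bonds are C1-C2 and C3-C4, and C2-C4 joins them.

B: Then set out the fork.

A: Path 1 is `CCO[C:1]1=[CH:2][CH:4]=[CH:3][C@@H:6]1[SiH:9](C)C>>CCO[C:1]1=[CH:6][C@@H:3]([SiH:9](C)C)[CH:4]=[CH:2]1`. Si9-C3 forms and Si9-C6 breaks. C6-C1 rises to a double bond and C4-C2 rises to a double bond, while C3-C4 drops to a single bond and C2-C1 drops to a single bond. The product `CCOC1=C[C@@H]([SiH](C)C)C=C1` has the ethoxy group on a double-bonded ring carbon and the silicon on a ring carbon that keeps its hydrogen.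

B: And the other branch?

A: Path 2 is `CCO[C:1]1=[CH:2][CH:4]=[CH:3][C@@H:6]1[SiH:9](C)C>>CCO[C@@:1]1([SiH:9](C)C)[CH:2]=[CH:4][CH:3]=[CH:6]1`. Si9-C1 forms and Si9-C6 breaks. C6-C3 rises to a double bond and C2-C4 rises to a double bond, while C1-C2 drops to a single bond and C4-C3 drops to a single bond. The product `CCO[C:1]1([SiH:9](C)C)[CH:2]=[CH:4][CH:3]=[CH:6]1` has the silicon and the ethoxy group on one ring carbon, C1.

B: Si9-C6 breaks on both branches, and no ring bond breaks on either. Si9 keeps its hydrogen and its two methyl groups. The receiving carbon is the difference. What do we look at along each path?

A: For the two bonds at silicon, bond orders are Wiberg bond orders in the IAO basis, at B3LYP-D3(BJ)/def2-SVP.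

B: Then there are three open questions. How far has each bond come at each transition state? Does the carbon with the ethoxy group receive the silicon at the same cost as the carbon with the hydrogen? And do the two bonds at silicon move in step? Take path 1.

A: Si9-C3 has made 53% of its change in bond order at the transition state of path 1, and Si9-C6 has made 52% of its change in bond order. On average the two forming and breaking bonds stand at 53% of their change in bond order.

B: Now path 2.

A: Si9-C1 has made 57% of its change in bond order at the transition state of path 2, and Si9-C6 has made 61% of its change in bond order. On average the two forming and breaking bonds stand at 59% of their change in bond order.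

B: Now the heights, both counted from the one reactant.

A: Energies are given in electronic energy at ωB97M-V/def2-TZVP//B3LYP-D3(BJ)/def2-SVP in the gas phase, unless something else is named, and a barrier is counted from the reactant at its lowest located minimum. In the calculation, going from path 2 to path 1 lowers the barrier in electronic energy above the reactant at its lowest located minimum at ωB97M-V/def2-TZVP//B3LYP-D3(BJ)/def2-SVP in the gas phase by 1.9 kcal/mol, from 19.3 kcal/mol to 17.4 kcal/mol.

B: What is the verdict on the two paths?

A: Path 1 is favoured over path 2, of the paths computed.

B: What sets the two transition states apart? Compare the progress of the bonds at silicon.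

A: The mean share of their change in bond order that the two forming and breaking bonds have made at the transition state of path 1, 53%, is smaller than that at the transition state of path 2, 59%.

B: And the bond that breaks on both paths?

A: The share of its change in bond order that Si9-C6 has made at the transition state of path 1, 52%, is smaller than that at the transition state of path 2, 61%.

B: How evenly do the changes run at each saddle point?

A: The synchronicity at the transition state of path 2, 0.96, and that at the transition state of path 1, 1.00, are about the same. Within path 2, at the transition state of path 2, Si9-C6 and Si9-C1 are about equally far along.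

B: Where do the saddle points stand along their paths?

A: The transition state is central in both paths.

B: What about the two product sides, measured against the reactant?

A: As computed, the reaction energy in electronic energy between the separate, relaxed molecules of the two sides at ωB97M-V/def2-TZVP//B3LYP-D3(BJ)/def2-SVP in the gas phase on path 2, 11.7 kcal/mol, is higher than that on path 1, 0.5 kcal/mol.

B: And at the level of the geometries?

A: There, the barrier in electronic energy above the reactant at its lowest located minimum at B3LYP-D3(BJ)/def2-SVP in the gas phase on path 2, 21.1 kcal/mol, is higher than that on path 1, 19.4 kcal/mol.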